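Let us put up what the forecaster could see: the two drawn structures, `N[C:5](=O)[CH:9](C(O)[C:1](O)=[O:6])[NH2:7]` going to `[H]/[N:7]=[CH:9]/C(O)[C:1](O)([OH:6])[C:5](N)=O`, the list of bonds that change, and the method to be used. What it could not see is any number of the calculation, neither an energy nor a length.

We read the drawing ourselves for a moment. C9 carries the amine nitrogen N7 and the carbamoyl carbon C5. One carbon further along the chain, past the carbon with the hydroxyl group, sits the acid carbon C1 with its carbonyl oxygen O6. In the product C5 stands on C1, the former H7 stands on O6, C1-O6 has dropped to a single bond, and N7 is joined to C9 by a double bond. Two bonds form and two bonds break, and the reacting atoms make a ring of six at the transition state.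

Now the forecast. The forecaster reasoned that no charged intermediate would be available, so that everything should happen in one motion. It thought the amide carbon a poor migrating group, one that would not stabilise a bridged arrangement. It reasoned that the acid carbon would be a weak electrophile until the proton had arrived on its oxygen, and that the neutral amine would push weakly until it had given up its proton. On top of that it expected the bridging of C5 to cost energy while the proton relay runs. From all this the forecaster concluded that the barrier should be costly to cross. For the geometry, the forecaster pictured the carbamoyl carbon bridging roughly symmetrically, with its old bond expected to be stretched. The proton was expected to lie close to midway between nitrogen and oxygen. Because breaking and forming should be comparably advanced and the proton shared, the forecaster judged that the transition state would be central.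

We turn to the optimised saddle point and begin with the migrating carbon. It starts from C9-C5 measuring 1.54 Å at the reactant end of the path. The saddle point shows C9-C5 measuring 2.43 Å at the transition state, and the forecast of 2.05 Å for C9-C5 was 0.38 Å too short. On the other side of the bridge we find C1-C5 measuring 2.05 Å.

Next the proton. The calculation has O6-H7 measuring 1.57 Å and N7-H7 measuring 1.08 Å. The forecast of 1.25 Å for O6-H7 was 0.32 Å too short.

How far has each bond come? A word on definitions: the charges are IAO charges and the bond orders are of Wiberg's kind, in the IAO basis, at B3LYP-D3(BJ)/def2-SVP. For the carbon shift, C9-C5 has covered 81% of the way to its product bond order at the transition state, while C1-C5 has covered 46% of the way to its product bond order. Here breaking runs ahead of forming, whereas the forecaster had expected them to be comparably advanced. For the proton, N7-H7 has covered 24% of the way to its product bond order and O6-H7 has covered 21% of the way to its product bond order. On the sequence, along the path C9-C5 changes before N7-H7, and along the path N7-H7 and O6-H7 change together. Over the set, the four forming and breaking bonds have made 43% of their change in bond order on average at the transition state. As to where the saddle point lies, the blind forecast that the transition state would be central holds: the saddle point is central.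

That leaves the height. The convention for our energies: the level is M06-2X/def2-TZVP//B3LYP-D3(BJ)/def2-SVP in the gas phase and the energies are given in electronic energy, unless something else is named; a barrier is counted from the minimum at the reactant end of the path. The product side comes with a 20.5 kcal/mol reaction energy in electronic energy between the minima at the two ends of the path at M06-2X/def2-TZVP//B3LYP-D3(BJ)/def2-SVP in the gas phase. For the climb itself the computed path has a 72.6 kcal/mol barrier in electronic energy above the minimum at the reactant end of the path at M06-2X/def2-TZVP//B3LYP-D3(BJ)/def2-SVP in the gas phase. Set against that number, the blind forecast of 55.0 kcal/mol for the barrier in electronic energy above the minimum at the reactant end of the path at M06-2X/def2-TZVP//B3LYP-D3(BJ)/def2-SVP in the gas phase was 17.6 kcal/mol too low.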